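The first partner, `C[Si](C)(C)[C:6]#[N+:3][O-:5]`, is a chain of three reacting atoms. C6 carries a trimethylsilyl group and is drawn with a triple bond to N3. N3 has a formal positive charge, and its neighbour O5, at the end of the chain, a formal negative one. The second partner, `CC/[CH:8]=[CH:4]/C=O`, holds a double bond between C8 and C4. An ethyl group sits on C8 and an aldehyde group on C4.

The product is `CC[C@@H:8]1[C:6]([Si](C)(C)C)=[N:3][O:5][C@H:4]1C=O`. Read against the partners, it shows what must happen. C6-C8 forms and O5-C4 forms, so a ring closes, and the reacting atoms at the transition state make a ring of five atoms. In the drawings C6-N3 drops to a double bond and C8-C4 drops to a single bond. The silyl-bearing carbon ends up next to the ethyl-bearing carbon, and the oxygen next to the carbon with the aldehyde group.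

The drawings leave three things open. Where on the path does the transition state lie? How high is the barrier? And do the two new bonds change together or one after the other?

Two conventions are needed for the walk along the path. For the energies, barriers are counted from the complex of the two partners; unless something else is named they are given in electronic energy, in the gas phase, at B3LYP-D3(BJ)/def2-SVP. For the bonds, the bond orders are of Wiberg's kind, in the IAO basis.

What to look at on the reactant side of the path is the pair of gaps that must close, one between two carbons and one between oxygen and carbon. In the calculation, at 25% of the stretch of the path in which the bonds change the electronic energy at B3LYP-D3(BJ)/def2-SVP in the gas phase is 19.5 kcal/mol above the complex of the two partners, with C6-C8 at 2.21 Å (bond order 0.23), O5-C4 at 2.43 Å (0.12).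

Where does the energy reach its top? According to the computed path, the transition state lies at 39% of the stretch of the path in which the bonds change.

How high is that top? The path itself has a barrier in electronic energy above the complex of the two partners at B3LYP-D3(BJ)/def2-SVP in the gas phase that comes to 21.5 kcal/mol. A second treatment on the same geometries yields a barrier in electronic energy above the complex of the two partners at ωB97M-V/def2-TZVP//B3LYP-D3(BJ)/def2-SVP in the gas phase that comes to 23.7 kcal/mol.

Beyond the top, the same two gaps are again the thing to watch, each with its length and its bond order, and beside them the energy. On the product side of the saddle point, at 48% of the stretch of the path in which the bonds change the electronic energy at B3LYP-D3(BJ)/def2-SVP in the gas phase is 20.1 kcal/mol above the complex of the two partners, with C6-C8 at 1.89 Å (bond order 0.59), O5-C4 at 2.24 Å (0.32).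

The last question is that of the sequence of the two new bonds. The reader has both of them side by side at two places on the path. As for the order over the whole stretch, along the path C6-C8 changes before O5-C4.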